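Bonds to make and break, by atom label, start from this reaction: `C/[N+:6]([CH2-:9])=[CH:2]\C#N.C/[CH:5]=[CH:1]/[N+](=O)[O-]>>C[N:6]1[CH2:9][C@@H:5](C)[C@H:1]([N+](=O)[O-])[C@@H:2]1C#N`. The step drawn here, read from left to right, is a 1,3-dipolar cycloaddition of an azomethine ylide to an alkene.

C2-C1 and C9-C5 are the two bonds that form, and C1-C5 and C2-N6 each drop to a single bond. The ylide `C/[N+:6]([CH2-:9])=[CH:2]\C#N` has two carbon ends, C9 and C2, on either side of N6. C9 is a methylene end, drawn with the negative charge and two hydrogens. N6 carries the positive charge and a methyl group, and it is doubly bonded to C2. C2 bears one hydrogen and the cyano group, which stands trans to C9 across the double bond to N6 and cis to the methyl group on N6.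

The alkene `C/[CH:5]=[CH:1]/[N+](=O)[O-]` has its double bond between C5 and C1. C5 bears one hydrogen and a methyl group. C1 bears one hydrogen and the nitro group. The methyl group and the nitro group stand trans across the double bond.

C9 joins C5 and C2 joins C1, so the carbon with the cyano group becomes the neighbour of the carbon with the nitro group, and the methylene carbon becomes the neighbour of the carbon with the methyl group. New in the product `C[C@@H:5]1[CH2:9][N:6](C)[C@@H:2](C#N)[C@H:1]1[N+](=O)[O-]` is a five-membered ring of N6, C9, C5, C1 and C2: N6 is now a neutral tertiary ring nitrogen, and C5, C1 and C2 are drawn stereocentres bearing the methyl, nitro and cyano groups respectively.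

Both barriers are electronic energies in the gas phase, counted from the complex of the two partners, on geometries from B3LYP-D3(BJ)/def2-SVP. Counted from the separated molecules this step's barrier at B3LYP-D3(BJ)/def2-SVP is negative, -6.8 kcal/mol: the two first bind to a complex 9.0 kcal/mol below them, and the saddle point still lies below where they started; so the barriers here count from that complex. Keep basis-set superposition in mind: with a double-zeta basis, partners that sit close use each other's basis functions, so the complex and the saddle point both come out a few kcal/mol too low relative to the separated molecules. The barrier of this step: 2.2 kcal/mol at B3LYP-D3(BJ)/def2-SVP; 3.4 kcal/mol at B3LYP-D3(BJ)/def2-TZVP; the move, +1.2 kcal/mol. In its class, 308 steps computed alike, the same change comes to +1.4 kcal/mol in the median and to between +0.8 kcal/mol and +1.9 kcal/mol in eight of ten: this step lies inside that span. What to allow for on a next step of this class computed alike: 0.6 kcal/mol around the barrier at B3LYP-D3(BJ)/def2-SVP with the class's median added, as in eight of ten or more of these steps. For this step the sum is 3.6 kcal/mol and the barrier at B3LYP-D3(BJ)/def2-TZVP 3.4 kcal/mol: 0.2 kcal/mol apart, within the allowance; with nothing added the two barriers lie 1.2 kcal/mol apart; this step is itself among the 308 steps counted.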